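What sits at the reacting atoms? In the alcohol `N#Cc1cccc([CH2:6][OH:1])c1`, C6 bears O1, H6, one other hydrogen and the benzene ring, and O1 bears H1. The cyano group stands on that ring, meta to the ring carbon that holds C6. In the aldehyde `CC(C)[CH:9]=[O:4]`, C9 is double-bonded to O4 and also bears one hydrogen and an isopropyl group, whose two methyl groups branch at the carbon next to C9. Neither molecule carries a formal charge.

What do these two molecules become? The whole step is drawn as `N#Cc1cccc([CH2:6][OH:1])c1.CC(C)[CH:9]=[O:4]>>N#Cc1cccc([CH:6]=[O:1])c1.CC(C)[CH2:9][OH:4]`. The step drawn here, read from left to right, is an uncatalysed transfer of two hydrogens from an alcohol to a carbonyl group.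

Where does each hydrogen go? H6 starts on C6 and H1 starts on O1. H6-C6 breaks and H6-C9 forms, so the hydrogen on the benzylic carbon ends on the aldehyde carbon. O1-H1 breaks and H1-O4 forms, so the hydroxyl hydrogen ends on the carbonyl oxygen. Two bonds form and two break, and all four of them are bonds to hydrogen.

What becomes of the two carbon-oxygen links? C6-O1 rises to a double bond. C9-O4 drops to a single bond. The cyano group, the benzene ring and the isopropyl group stand unchanged on both sides of the arrow.

What is new on the right? In `N#Cc1cccc([CH:6]=[O:1])c1`, C6 now bears a double-bonded O1, the ring and one hydrogen. In `CC(C)[CH2:9][OH:4]`, C9 now bears the former H6 and one other hydrogen beside its isopropyl group, and O4 bears the former H1.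

The geometries come from B3LYP-D3(BJ)/def2-SVP; the barriers, electronic energies in the gas phase, count from the separated molecules. Between M06-2X/def2-TZVP and ωB97M-V/def2-TZVP this step's barrier moves by +1.0 kcal/mol: from 24.8 kcal/mol to 25.8 kcal/mol. The 92 steps of its class computed alike show +1.3 kcal/mol in the median for that change, eight of ten between +0.9 kcal/mol and +1.6 kcal/mol: this step lies inside that span. The barrier at M06-2X/def2-TZVP with the class's median added came within 0.4 kcal/mol of the barrier at ωB97M-V/def2-TZVP in eight of ten or more of these steps: allow for as much on a next step of the class. This step's own sum, 26.1 kcal/mol, misses its barrier at ωB97M-V/def2-TZVP by 0.3 kcal/mol: within the allowance; taken as it is, the barrier at M06-2X/def2-TZVP misses that at ωB97M-V/def2-TZVP by 1.0 kcal/mol; this step is itself among the 92 steps counted.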